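I am looking at one step: how high is its barrier, and what margin do I keep on a further step of the same sort?

Look at the drawing of the step first: in `C[C:3](=[CH2:5])/[C:8](N)=[N:6]/O>>C[C:3]1=[C:8](N)[N:6](O)[CH2:5]1` a methyl group sits on C3, an amino group on C8 and a hydroxy group on N6. The bonds that change in this step: a carbon-nitrogen bond forms, a carbon-carbon single bond becomes a double bond, a carbon-carbon double bond becomes a single bond and a carbon-nitrogen double bond becomes a single bond; the members of its class, steps that start from one molecule, drawn from a public data set and recomputed here, share this pattern. The sorting looks at the changing bonds and at which of them share an atom, at nothing beyond in the molecule; the members hold up to 9 non-hydrogen atoms.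

The starting molecule is an open chain, an amidoxime. Its four reacting atoms run in the order C5, C3, C8, N6: a double bond from the methylene end C5 to C3, the single bond C3-C8, and a double bond from C8 to N6. The two ends of this chain, C5 and N6, start out unbonded. In the step the new bond C5-N6 closes the chain. C3-C5 drops to a single bond, C8-N6 drops to a single bond, and the link between C3 and C8 rises to a double bond. At the saddle point the reacting atoms form a ring of four atoms. What is new in the product is a four-membered ring that holds one nitrogen, N6, which now bears C5, C8 and the hydroxy group through single bonds.

Both barriers count from the minimum at the reactant end of the path, at B3LYP-D3(BJ)/def2-SVP in the gas phase, with geometries and harmonic frequencies of that level; in this class one molecule passes through the saddle point. The energy that vibrations keep at absolute zero, the zero-point energy, differs between starting point and saddle point: that difference is added to the electronic barrier. This step's barrier: 43.7 kcal/mol in electronic energy, 42.6 kcal/mol with zero-point energy; the correction is -1.1 kcal/mol. Four in five of 212 counted steps of the class show a correction from -2.0 kcal/mol to -0.8 kcal/mol, median -1.3 kcal/mol; this step's correction lies inside that range. For a further step of the class: its electronic barrier less 1.3 kcal/mol, margin 0.7 kcal/mol: enough in at least four of five counted steps. Here: 42.4 kcal/mol with the median correction, 42.6 kcal/mol by the calculation: 0.2 kcal/mol apart, inside the margin.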